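How high is the barrier of this step, and what can I carry over to the next step of its kind?

Begin by looking at which groups sit at the reacting atoms in `C[C:8]([CH3:2])=[CH:9]/[CH:1]=[N:4]/c1cccc(Cl)c1>>C[C:8](=[CH2:2])/[CH:9]=[CH:1]\[NH:4]c1cccc(Cl)c1`.

As drawn, from left to right, this step is a [1,5] sigmatropic shift of hydrogen from a methyl group, cis to the imine carbon and facing the lone pair of nitrogen, to the nitrogen of a 1-azadiene, giving a dienamine.

C2 is the carbon of a methyl group on C8, and C8 carries a second methyl group beside it. C9, the next atom along the chain, bears one hydrogen, and so does C1. N4 bears a phenyl ring with a chlorine atom meta to the nitrogen. In the reactant, double bonds join C8 to C9 and C1 to N4, with the single bond C9-C1 between them. H2 leaves C2 and lands on N4: the H2-C2 bond breaks and the H2-N4 bond forms. C2-C8 rises to a double bond and C9-C1 rises to a double bond, while C8-C9 drops to a single bond and C1-N4 drops to a single bond. In the product, C2 is a methylene end, N4 bears the former H2 beside its ring and C1, and the new C9-C1 double bond is drawn with C8 and N4 cis.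

Electronic energies in the gas phase, barriers from the reactant at its lowest located minimum; both levels on geometries from B3LYP-D3(BJ)/def2-SVP. The barrier of this step: 25.2 kcal/mol at B3LYP-D3(BJ)/def2-SVP; 26.8 kcal/mol at B3LYP-D3(BJ)/def2-TZVP; the move, +1.6 kcal/mol. Among the 193 steps of its class computed alike the median move is +1.8 kcal/mol; between +1.5 kcal/mol and +2.7 kcal/mol lie eight of ten: this step lies inside that span. For a next step of this class computed alike, add the class's median to its barrier at B3LYP-D3(BJ)/def2-SVP and allow 0.9 kcal/mol either way for the barrier at B3LYP-D3(BJ)/def2-TZVP: it held in eight of ten or more of these steps. With no median added, this step's two barriers, 25.2 kcal/mol and 26.8 kcal/mol, are 1.6 kcal/mol apart; the class's median added gives a sum of 27.0 kcal/mol, 0.2 kcal/mol away: within the allowance. The 193 steps counted include this step.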